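Start with what sits on the reacting atoms in `[H]/N=[CH:6]/[N+:2]([N-:8]C)=[CH2:4]>>[H]/N=[CH:6]/[N:8](C)[N:2]=[CH2:4]`. N2 carries three groups: a methylene end, C4, joined to it by a double bond; an imine carbon, C6, joined by a single bond; and N8, also joined by a single bond. Besides N2, N8 carries one methyl group. The steps of its class are taken from two public data sets and computed anew: those in which the same pattern of bonds between the same elements forms, breaks and changes in order.

The reactant is an open chain with no ring, and it is neutral overall: as drawn, N2 bears a formal plus charge and N8, right beside it, a formal minus charge. C4 carries two hydrogens. C6 carries one hydrogen and a double bond to an imine nitrogen, which has a hydrogen of its own. That imine nitrogen takes no part in the bond changes, and its double bond to C6 is drawn in both structures. The methyl group on N8 is likewise drawn the same on both sides.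

In this step one bond breaks and one forms. The C6-N2 bond breaks, and C6 takes up a new bond to the neighbouring nitrogen: the N8-C6 bond forms. The single bond between the two nitrogens is drawn on both sides. In the product, also an open chain, N8 bears the methyl group, C6 and N2, and its formal charge is gone. N2 bears only N8 and its double bond to C4, and it is uncharged as well.

On geometries from B3LYP-D3(BJ)/def2-SVP throughout: electronic energies in the gas phase, with barriers from the minimum at the reactant end of the path. At B3LYP/def2-SVP this step's barrier is 36.1 kcal/mol, at B3LYP-D3(BJ)/def2-SVP 36.4 kcal/mol: a move by +0.3 kcal/mol. Of its class 59 steps are computed alike: for them that move has a median of +0.3 kcal/mol, and eight of ten lie between -0.6 kcal/mol and +0.7 kcal/mol: this step lies inside that span. A small median move, +0.3 kcal/mol: what counts on a next step of this class computed alike is the allowance, 0.9 kcal/mol around the barrier at B3LYP/def2-SVP with the median added: it held in eight of ten or more of these steps. On this step itself 36.1 kcal/mol with the median added gives 36.4 kcal/mol, 0.0 kcal/mol from the 36.4 kcal/mol at B3LYP-D3(BJ)/def2-SVP: within that allowance; taken as it is, the barrier at B3LYP/def2-SVP misses that at B3LYP-D3(BJ)/def2-SVP by 0.3 kcal/mol; this step is itself among the 59 steps counted.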